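The forecaster could see the two drawn molecules, the list of bonds that change, and the arrangement of the approach: an endo path with the four-carbon partner in its s-cis form. It could see no length, no energy and no bond order. The whole transformation is `Cl[C:7]([CH:8]=[CH2:4])=[CH2:2].COC(=O)[C:5](SC)=[CH2:6]>>COC(=O)[C@:5]1(SC)[CH2:4][CH:8]=[C:7](Cl)[CH2:2][CH2:6]1`. For naming, partner A is `[CH2:4]=[CH:8][C:7](=[CH2:2])Cl`, which bears C2, C4, C7 and C8, and partner B is `[CH2:6]=[C:5](SC)C(=O)OC`, which bears C5 and C6. Read off the drawing, C7 carries the chlorine, C5 carries both the ester group and the methylthio group, and C6 is an unsubstituted methylene end. C4-C5 forms and C2-C6 forms, so a six-membered ring closes in the product. In the same step C4-C8 drops to a single bond, C7-C2 drops to a single bond, C5-C6 drops to a single bond, and C8-C7 rises to a double bond.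

From these structures the forecaster reasoned toward two unequal forming bonds. It reasoned that the ester group should draw density away from C6 and make that end the electrophilic terminus. The doubly substituted C5 was thought to be the less electrophilic end. The forecaster argued that the chlorine should feed density toward C2. It therefore expected C2-C6 to be the shorter contact at the transition state, and it expected C4-C5 to be much the longer one. For the barrier, the forecaster assumed an intrinsic electronic part and expected a further penalty for bringing two molecules together. It thought that the methylthio group would weaken the electron demand of partner B somewhat, and that the endo approach would add a small cost. The forecaster concluded that the two forming bonds would still be long, and that the transition state would therefore lie early on the path.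

The geometry comes before anything else. In the optimised saddle point, where the reacting atoms form a ring of six, the contact at the substituted carbon appears as C4-C5 at 2.84 Å at the transition state. The forecast of 2.62 Å for C4-C5 was 0.22 Å too short. At the methylene end the same structure has C2-C6 at 1.95 Å. On this second distance, the forecast of 2.10 Å for C2-C6 was 0.15 Å too long, which counts as a hit. For reference, the finished ring shows C4-C5 at 1.56 Å at the product end of the path and C2-C6 at 1.54 Å.

How the motion over the saddle point is shared between the two contacts can be read from the imaginary mode. The structure has a single imaginary frequency of 502i cm-1, and C2-C6 makes up 93% of the stretching of the two forming bonds in the imaginary mode.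

The next question is how far the bonding has come. A convention is needed here: the bond orders are of Wiberg's kind, in the IAO basis and the charges are IAO charges, at B3LYP-D3(BJ)/def2-SVP. By that count C2-C6 has covered 52% of the way to its product bond order at the transition state, whereas C4-C5 has covered 16% of the way to its product bond order. The calculation also assigns a synchronicity of 0.46 at the transition state. Across both contacts, on average the two forming bonds stand at 34% of their change in bond order at the transition state. As to the position of the saddle point on the path, the blind forecast that the transition state would be early holds: the transition state is early.

What remains is the height of the barrier, and again a convention has to be fixed: unless something else is named, an energy here is a free energy (low modes after Grimme, 1 M) at ωB97M-V/def2-TZVP on geometries from B3LYP-D3(BJ)/def2-SVP in the gas phase, and a barrier is counted from the separated molecules. A decomposition is available for the electronic energy only: the 16.0 kcal/mol of electronic energy to distort partner A, the 9.6 kcal/mol of electronic energy to distort partner B and the electronic interaction energy of -14.5 kcal/mol between them add up to the barrier of 11.1 kcal/mol in electronic energy above the separated molecules at B3LYP-D3(BJ)/def2-SVP in the gas phase. The overall change from reactants to ring is a -30.2 kcal/mol reaction energy in free energy (low modes after Grimme, 1 M) between the separate, relaxed molecules of the two sides at ωB97M-V/def2-TZVP//B3LYP-D3(BJ)/def2-SVP in the gas phase. For the climb itself the calculation gives a barrier of 33.3 kcal/mol in free energy (low modes after Grimme, 1 M) above the separated molecules at ωB97M-V/def2-TZVP//B3LYP-D3(BJ)/def2-SVP in the gas phase. The blind forecast of 27.0 kcal/mol for the barrier in free energy (low modes after Grimme, 1 M) above the separated molecules at ωB97M-V/def2-TZVP//B3LYP-D3(BJ)/def2-SVP in the gas phase was 6.3 kcal/mol too low.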